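Student: How close can someone come to the barrier and the transition state of this step from the drawn structures alone?

Let us begin with what the forecaster could see. It had the two reacting molecules, the product, the list of bonds that change, and the level and medium that were asked for. It had no energy, no length, no bond order and no charge from the calculation. The whole step is `C[C:3](=O)[C:8](N)=O.N/[CH:9]=[CH:1]/O>>C[C:3](=O)[C@H:1](O)[C@@H:9](N)[C:8](N)=O`, and partner A is `C[C:3](=O)[C:8](N)=O`, which bears C3 and C8, and partner B is `N/[CH:9]=[CH:1]/O`, which bears C1 and C9. Read the drawing slowly. In partner A the ketone carbon C3 carries a methyl group and is joined directly to the amide carbon C8. In partner B the carbon C1 carries the hydroxy group and C9 carries the amino group, and the two are joined by a double bond. In the product C1 and C9 stand between C3 and C8. The bond C3-C1 forms, the bond C8-C9 forms, and the bond C8-C3 breaks. The reacting atoms C3, C1, C9 and C8 make a ring of four atoms at the transition state.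

Now the reasoning from those drawings. The forecaster reasoned that adding a single bond across a double bond through four centres should be costly. It thought that the hydroxy and amino groups on one partner and the two carbonyl groups on the other would ease the climb, but it expected the cost to stay high since a whole carbon-carbon single bond has to be given up. The forecaster judged C3 to be the more electrophilic carbon and expected the attack of C1 on it to run ahead of everything else. The forecaster pictured C8 passing over to C9 like a migrating acyl group, so it expected the old bond of C8 to be stretched yet still in place at the top. It expected the new bond of C8 to be somewhat longer than the old one, since the migration should trail the attack. With one bond mostly made and the two others partway, the forecaster concluded that the transition state would lie midway between the two ends.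

We turn to the computed geometry, one bond at a time. At the start of the path the optimised structure has C8-C3 at 1.54 Å at the reactant end of the path. At the saddle point the same bond appears as C8-C3 at 2.03 Å at the transition state. The forecast of 2.05 Å for C8-C3 was 0.02 Å too long, which counts as a hit. The bond that takes C8 over to partner B comes next: the saddle point shows C8-C9 at 2.36 Å, on its way to C8-C9 at 1.54 Å at the product end of the path. On this distance, the blind forecast of 2.15 Å for C8-C9 at the transition state was 0.21 Å too short. The remaining new bond is found as C3-C1 at 1.59 Å.

Lengths tell where the atoms are; bond orders tell how much bonding has changed. A word on definitions: the bond orders are of Wiberg's kind, in the IAO basis and the charges are IAO charges, at B3LYP-D3(BJ)/def2-SVP. By that count, C3-C1 stands at 87% of its change in bond order at the transition state, while C8-C3 stands at 51% of its change in bond order. For the third bond, C8-C9 stands at 18% of its change in bond order. Over all of them, the three forming and breaking bonds have made 52% of their change in bond order on average. As to where the saddle point lies between the two ends, the blind forecast that the transition state would be central holds: the saddle point is central.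

You may also ask which way the electrons go. In the calculation, partner A has taken up 0.43 e of charge at the transition state.

That leaves the height of the climb, and here a convention is needed: unless something else is named, an energy here is an electronic energy at M06-2X/def2-TZVP on geometries from B3LYP-D3(BJ)/def2-SVP in the gas phase, and a barrier is counted from the separated molecules. On the geometry's own level one finds a barrier of 23.6 kcal/mol in electronic energy above the separated molecules at B3LYP-D3(BJ)/def2-SVP in the gas phase. The refined energy yields a barrier of 30.7 kcal/mol in electronic energy above the separated molecules at M06-2X/def2-TZVP//B3LYP-D3(BJ)/def2-SVP in the gas phase. For the height, then, the blind forecast of 45.0 kcal/mol for the barrier in electronic energy above the separated molecules at M06-2X/def2-TZVP//B3LYP-D3(BJ)/def2-SVP in the gas phase was 14.3 kcal/mol too high.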